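At the reactant end of the path stands an open chain attached to a benzene ring, and the whole change takes place within this one molecule: `COC(=O)Oc1ccc(/[C:7](=[N:1]\C)[N:6]=[N+:8]=[N-:5])cc1>>COC(=O)Oc1ccc(-[c:7]2[n:1](C)[n:5][n:8][n:6]2)cc1`.

The step drawn here, read from left to right, is an azide-tetrazole ring closure.

The structures repay a slow reading. The benzene ring carries two groups at opposite positions. One is a methyl carbonate, joined through oxygen. The other is C7, which has three neighbours: a ring carbon, N1 and N6. C7 holds a double bond to N1, and N1 bears a methyl group. C7 holds a single bond to N6, and from N6 the azide chain runs on through N8 to N5. N8 carries a positive formal charge and N5 a negative one.

On the right of the arrow the chain has gone. The product holds a five-membered ring, and it carries no formal charges. Read around the ring, the atoms are C7, N1, N5, N8 and N6. The methyl group still sits on N1, the benzene ring still sits on C7, and the carbonate group appears unchanged on both sides.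

One bond forms: N1-N5, which joins the nitrogen bearing the methyl group to the far end of the azide chain. The bond orders are of Wiberg's kind, in the IAO basis. Written with alternating bonds, the new ring has a double bond between C7 and N6 and single bonds between N1 and C7 and between N6 and N8. So C7-N6 gains double-bond character, and N1-C7 and N6-N8 each drop to a single bond.

Three questions are open. Where on the path does the transition state lie? How high is it? In how many stages does the path run?

Energies now enter the account. Barriers are counted from the minimum at the reactant end of the path; unless something else is named they are given in electronic energy, in the gas phase, at B3LYP-D3(BJ)/def2-SVP. The distance to watch is the one between N1 and N5, the two atoms of the new bond. 25% into the stretch of the path in which the bonds change, the electronic energy at B3LYP-D3(BJ)/def2-SVP in the gas phase stands at 12.7 kcal/mol above the minimum at the reactant end of the path; N1-N5 is 2.27 Å long (bond order 0.26).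

The saddle point is the next place to look at. The transition state comes at 32% of the stretch of the path in which the bonds change, and judged by how far the bond changes have come, the transition state is early. The climb comes out as a 13.0 kcal/mol barrier in electronic energy above the minimum at the reactant end of the path at B3LYP-D3(BJ)/def2-SVP in the gas phase, beside a 13.9 kcal/mol barrier in electronic energy above the minimum at the reactant end of the path at ωB97M-V/def2-TZVP//B3LYP-D3(BJ)/def2-SVP in the gas phase. As for the stages, the path runs in one stage.

On the far side of the saddle point, the atoms to watch are again N1 and N5. 50% into the stretch of the path in which the bonds change, the electronic energy at B3LYP-D3(BJ)/def2-SVP in the gas phase stands at 11.2 kcal/mol above the minimum at the reactant end of the path; N1-N5 is 1.99 Å long (bond order 0.52). At 50% of that stretch the path is not yet at its end: the energy there lies 29.3 kcal/mol above the minimum at the product end of the path. The step has a reaction energy of -18.1 kcal/mol in electronic energy between the minima at the two ends of the path at B3LYP-D3(BJ)/def2-SVP in the gas phase.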